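The methoxymethyl member is drawn as `COC/[CH:7]=[CH:2]/[CH2:6][CH2:5]/[CH:4]=[CH:9]/C>>COC[C@H:7]([C@@H:9](C)[CH:4]=[CH2:5])[CH:2]=[CH2:6]`, the carbamoyl member as `C/[CH:9]=[CH:4]/[CH2:5][CH2:6]/[CH:2]=[CH:7]/C(N)=O>>C[C@@H:9]([CH:4]=[CH2:5])[C@@H:7](C(N)=O)[CH:2]=[CH2:6]`.

Read from left to right, both reactions drawn here are of one class: each is a Cope rearrangement.

The two structures differ in a single group, the one on C7: a methoxymethyl group in the methoxymethyl member, a carbamoyl group in the carbamoyl member. The atom of that group bonded to C7 is a methylene carbon carrying the ether oxygen in the methoxymethyl member, and a carbonyl carbon carrying an amino group in the carbamoyl member. Each reactant is an open-chain diene in which the double bonds C9-C4 and C2-C7 are linked through the methylene carbons C5 and C6, and both double bonds are drawn trans. C9 carries a methyl group in both members. In both reactions, the new bond C9-C7 forms and C5-C6 breaks in the same step. C4-C5 and C6-C2 each rise to a double bond, and C9-C4 and C2-C7 each drop to a single bond. The changed group therefore stands directly on a reacting atom, as C7 is one end of the new bond. Each product is again an open-chain diene, now with C7 and C9 as bonded neighbours and stereocentres: C7 carries the changed group and a vinyl group made of C2 and C6, and C9 carries the methyl group and a vinyl group made of C4 and C5.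

The energies at both levels rest on the geometries optimised at B3LYP-D3(BJ)/def2-SVP; a barrier means, for both members, the height above the reactant at its lowest located minimum; at 1.0 kcal/mol or less a gap counts as too close to call; electronic energy and the gas phase apply to every barrier here.

The methoxymethyl member comes to a barrier of 40.0 kcal/mol at B3LYP/def2-SVP, the carbamoyl member to one of 37.8 kcal/mol; between the two lies a gap of 2.2 kcal/mol, the carbamoyl member being the lower.

The barriers at B3LYP-D3(BJ)/def2-SVP are 34.7 kcal/mol for the methoxymethyl member and 32.1 kcal/mol for the carbamoyl member: the two lie 2.6 kcal/mol apart, and the carbamoyl member has the lower barrier.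

The barriers move by -5.3 kcal/mol for the methoxymethyl member and by -5.7 kcal/mol for the carbamoyl member between B3LYP/def2-SVP and B3LYP-D3(BJ)/def2-SVP; the gap between the two, counted as the carbamoyl member's barrier less the methoxymethyl member's, changes from -2.2 kcal/mol to -2.6 kcal/mol, by 0.4 kcal/mol.

With 249 pairs of 192 reactions of this class counted, barriers move by 2.7 kcal/mol in the median, gaps by 0.5 kcal/mol, each taken without its sign; in eight of ten pairs the gap moves by 0.9 kcal/mol at most; of the 152 pairs whose gap is called at B3LYP/def2-SVP, the order at B3LYP-D3(BJ)/def2-SVP is the same in 130, the reverse in 1 and too close to call in 21; the count takes in this pair too.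

As for a further pair of this class, the gap at B3LYP-D3(BJ)/def2-SVP is usually found within 0.9 kcal/mol of the gap at B3LYP/def2-SVP; against a gap's 0.5 kcal/mol, a barrier's own median move is 2.7 kcal/mol: twice as much or more; none of these numbers says how accurate either level is.

This pair's own move of the gap, 0.4 kcal/mol, lies within the 0.9 kcal/mol that covers eight cases of ten; and the order stands: the lower barrier is the carbamoyl member's at B3LYP/def2-SVP and at B3LYP-D3(BJ)/def2-SVP.

How often such an estimate holds was counted on some computed cases of the class; for further cases it may hold less often.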